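The step on my desk is `CS[C:3](=[S:7])[O:5][CH2:2]/[CH:4]=[CH:9]/c1cccc(Cl)c1>>CS[C:3]([S:7][C@H:9](c1cccc(Cl)c1)[CH:4]=[CH2:2])=[O:5]`. On the left, C3 carries a methylthio group, the doubly bonded S7 and O5. O5 is bonded to the methylene carbon C2, C2 to C4, and C4 is double-bonded to C9, which bears the chlorophenyl ring. On the right, S7 is bonded to C9, the carbon with the ring, and C2 and C4 make a terminal vinyl group. Reading across, S7-C9 forms and O5-C2 breaks. C3-O5 rises to a double bond and S7-C3 drops to a single bond. C2-C4 rises to a double bond and C4-C9 drops to a single bond. The step drawn here, read from left to right, is a [3,3] rearrangement of an O-allylic thiono compound to the S-allylic thiolo compound, drawn as one step. At the transition state the reacting atoms form a ring of six atoms, a chair.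

What I want to know is how high the barrier is, what happens to that figure when the kind of energy changes, and where the count starts. The level is ωB97M-V/def2-TZVP//B3LYP-D3(BJ)/def2-SVP in the gas phase, the energies are given in electronic energy and a barrier is counted from the reactant at its lowest located minimum, unless something else is named. My starting figure is a barrier that comes to 28.7 kcal/mol in electronic energy above the reactant at its lowest located minimum at ωB97M-V/def2-TZVP//B3LYP-D3(BJ)/def2-SVP in the gas phase.

Now the kinds of energy, one at a time. With zero-point energy in the count, the step has a barrier that comes to 27.3 kcal/mol in electronic energy with zero-point energy above the reactant at its lowest located minimum at ωB97M-V/def2-TZVP//B3LYP-D3(BJ)/def2-SVP in the gas phase. Going from electronic energy to electronic energy with zero-point energy at B3LYP-D3(BJ)/def2-SVP in the gas phase lowers the barrier, counted from the reactant at its lowest located minimum, by 1.4 kcal/mol.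

The enthalpy of activation is the difference in heat content between the transition state and the reactant. In enthalpy, the step has a barrier that comes to 27.1 kcal/mol in enthalpy above the reactant at its lowest located minimum at ωB97M-V/def2-TZVP//B3LYP-D3(BJ)/def2-SVP in the gas phase. Going from electronic energy to enthalpy at B3LYP-D3(BJ)/def2-SVP in the gas phase lowers the barrier, counted from the reactant at its lowest located minimum, by 1.6 kcal/mol.

Free energy is the figure a synthetic chemist usually asks for, and the harmonic treatment brings a barrier that comes to 28.2 kcal/mol in free energy (harmonic, 1 atm) above the reactant at its lowest located minimum at ωB97M-V/def2-TZVP//B3LYP-D3(BJ)/def2-SVP in the gas phase. With the low modes handled after Grimme, the step has a barrier that comes to 27.9 kcal/mol in free energy (low modes after Grimme, 1 atm) above the reactant at its lowest located minimum at ωB97M-V/def2-TZVP//B3LYP-D3(BJ)/def2-SVP in the gas phase. Going from electronic energy to free energy (low modes after Grimme, 1 atm) at B3LYP-D3(BJ)/def2-SVP in the gas phase moves the barrier, counted from the reactant at its lowest located minimum, by 0.8 kcal/mol: the two values count as about the same. A change of standard state brings a barrier that comes to 28.2 kcal/mol in free energy (harmonic, 1 M) above the reactant at its lowest located minimum at ωB97M-V/def2-TZVP//B3LYP-D3(BJ)/def2-SVP in the gas phase. The same change with the Grimme treatment brings a barrier that comes to 27.9 kcal/mol in free energy (low modes after Grimme, 1 M) above the reactant at its lowest located minimum at ωB97M-V/def2-TZVP//B3LYP-D3(BJ)/def2-SVP in the gas phase.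

Where does the count start? Only one molecule stands on the left of the drawing, so there are no partners to separate. The minimum at the reactant end of the path is a starting point of its own, and from it the step has a barrier that comes to 24.8 kcal/mol in electronic energy above the minimum at the reactant end of the path at ωB97M-V/def2-TZVP//B3LYP-D3(BJ)/def2-SVP in the gas phase.

That leaves the product. The step has a reaction energy of -2.5 kcal/mol in electronic energy between the minima at the two ends of the path at B3LYP-D3(BJ)/def2-SVP in the gas phase. It also has a reaction energy of -5.1 kcal/mol in electronic energy between the minima at the two ends of the path at ωB97M-V/def2-TZVP//B3LYP-D3(BJ)/def2-SVP in the gas phase.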